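Bonds to make in `CC[C:9]#[N+:7][N-:1]C.COC[C:5](C)=[CH2:4]>>CC[C:9]1=[N:7][N:1](C)[C@:5](C)(COC)[CH2:4]1`: C9-C4 and N1-C5. No bond is drawn as breaking outright: C4-C5 drops to a single bond, and C9-N7 is drawn triple on the left and double on the right. In `CC[C:9]#[N+:7][N-:1]C` the formal charges are plus on N7 and minus on N1; the drawn product `CC[C:9]1=[N:7][N:1](C)[C@:5](C)(COC)[CH2:4]1` carries none. The two new bonds close a ring of five atoms: C9, N7, N1, C5, C4. N1 keeps its methyl group and C9 its ethyl group. C5 bears a methyl and a methoxymethyl group and ends up bonded to four non-hydrogen atoms, and C4 is the methylene end of `C=C(C)COC`.

The step drawn here, read from left to right, is a 1,3-dipolar cycloaddition of a nitrile imine to an alkene.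

Questions for later me: how high is the barrier of this step? Does that number move from one kind of energy to the next? From where is it counted? Note to self: there is one saddle point throughout, and the only thing that varies is the quantity quoted for it.

Convention for these notes: the level is ωB97M-V/def2-TZVP//B3LYP-D3(BJ)/def2-SVP in the gas phase, the energies are given in electronic energy and a barrier is counted from the separated molecules, unless something else is named. The calculation gives the step a 5.5 kcal/mol barrier above the separated molecules, in electronic energy at ωB97M-V/def2-TZVP//B3LYP-D3(BJ)/def2-SVP in the gas phase. Zero-point energy is the next kind along, and there the step has a 6.4 kcal/mol barrier above the separated molecules, in electronic energy with zero-point energy at ωB97M-V/def2-TZVP//B3LYP-D3(BJ)/def2-SVP in the gas phase. Enthalpy brings a 6.0 kcal/mol barrier above the separated molecules, in enthalpy at ωB97M-V/def2-TZVP//B3LYP-D3(BJ)/def2-SVP in the gas phase. Free energy is the next stop, with a 19.1 kcal/mol barrier above the separated molecules, in free energy (harmonic, 1 atm) at ωB97M-V/def2-TZVP//B3LYP-D3(BJ)/def2-SVP in the gas phase. Treating the low modes after Grimme gives a 19.8 kcal/mol barrier above the separated molecules, in free energy (low modes after Grimme, 1 atm) at ωB97M-V/def2-TZVP//B3LYP-D3(BJ)/def2-SVP in the gas phase.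

Then the standard state. A standard state says at which reference concentration each dissolved species is counted in its free energy. Changing that reference gives a 17.2 kcal/mol barrier above the separated molecules, in free energy (harmonic, 1 M) at ωB97M-V/def2-TZVP//B3LYP-D3(BJ)/def2-SVP in the gas phase. With the Grimme treatment of low modes on top, the step has a 17.9 kcal/mol barrier above the separated molecules, in free energy (low modes after Grimme, 1 M) at ωB97M-V/def2-TZVP//B3LYP-D3(BJ)/def2-SVP in the gas phase.

So far every barrier has started from the separated molecules. The other starting point is the complex of the two partners, and from there the step has a 10.7 kcal/mol barrier above the complex of the two partners, in electronic energy at ωB97M-V/def2-TZVP//B3LYP-D3(BJ)/def2-SVP in the gas phase. The same saddle point also carries a 13.3 kcal/mol barrier above the complex of the two partners, in free energy (harmonic, 1 atm) at ωB97M-V/def2-TZVP//B3LYP-D3(BJ)/def2-SVP in the gas phase.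

That makes two zeros for one saddle point, and both belong in any note that quotes a barrier. How far apart do they lie? Counted from the complex of the two partners the barrier in electronic energy at B3LYP-D3(BJ)/def2-SVP in the gas phase is 7.3 kcal/mol higher than counted from the separated molecules. One caution: in a basis of this size each partner borrows the other's basis functions once the two are close, which lowers the complex and the transition state by a few kcal/mol against the separated molecules (basis-set superposition).

Last item: where the step leads, which is the ring of `CCC1=NN(C)[C@](C)(COC)C1`. The path has a reaction energy of -56.3 kcal/mol between the minima at the two ends of the path, in electronic energy at B3LYP-D3(BJ)/def2-SVP in the gas phase. The step shows a reaction energy of -63.8 kcal/mol between the minima at the two ends of the path, in electronic energy at ωB97M-V/def2-TZVP//B3LYP-D3(BJ)/def2-SVP in the gas phase.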